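Take the step as drawn: `C[C@H]1[C@H](CO)[C@H:6]2[CH:5]=[CH:1][C@@H:2]1[C:4](=O)[O:8]2>>O=[C:4]=[O:8].C[C@H]1[C@H](CO)[CH:6]=[CH:5][CH:1]=[CH:2]1`. Two bonds have to break, C2-C4 and C6-O8, and nothing new is drawn between atoms that were apart. C1-C5 drops to a single bond, while C2-C1 and C5-C6 each rise to a double bond. O8-C4 rises to a double bond as well. The bridge of C4 and O8 leaves as one molecule, `O=C=O`. What remains is `C[C@@H]1C=CC=C[C@H]1CO`, a six-membered carbon ring with two double bonds, a methyl group and a hydroxymethyl group.

The step drawn here, read from left to right, is a retro-Diels-Alder loss of carbon dioxide from the bicyclic adduct of a 2-pyrone and an alkene.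

A sceptic asks where any energy for this step comes from. The saddle point and the minima on both sides were optimised at B3LYP-D3(BJ)/def2-SVP, and every other level is a single point on those geometries. The level is B3LYP-D3(BJ)/def2-SVP in the gas phase and the energies are given in electronic energy, unless something else is named; a barrier is counted from the reactant at its lowest located minimum. What has to be known, then? How high is the saddle point at each level, and how far apart do the levels put it?

The reference comes from the optimisation itself: the calculation arrives at a 30.4 kcal/mol barrier in electronic energy above the reactant at its lowest located minimum at B3LYP-D3(BJ)/def2-SVP in the gas phase. The first single point brings a 30.2 kcal/mol barrier in electronic energy above the reactant at its lowest located minimum at B3LYP/6-31G(d)//B3LYP-D3(BJ)/def2-SVP in the gas phase. The second brings a 40.7 kcal/mol barrier in electronic energy above the reactant at its lowest located minimum at M06-2X/6-31G(d)//B3LYP-D3(BJ)/def2-SVP in the gas phase. The third, on the same structures again, brings a 39.1 kcal/mol barrier in electronic energy above the reactant at its lowest located minimum at M06-2X/def2-TZVP//B3LYP-D3(BJ)/def2-SVP in the gas phase.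

What about the balance between the two sides of the step? Here the optimisation level yields a reaction energy in electronic energy between the separate, relaxed molecules of the two sides at B3LYP-D3(BJ)/def2-SVP in the gas phase that comes to -0.8 kcal/mol. Next stands a reaction energy in electronic energy between the separate, relaxed molecules of the two sides at B3LYP/6-31G(d)//B3LYP-D3(BJ)/def2-SVP in the gas phase that comes to -5.3 kcal/mol. Then comes a reaction energy in electronic energy between the separate, relaxed molecules of the two sides at M06-2X/6-31G(d)//B3LYP-D3(BJ)/def2-SVP in the gas phase that comes to 5.2 kcal/mol. The series closes with a reaction energy in electronic energy between the separate, relaxed molecules of the two sides at M06-2X/def2-TZVP//B3LYP-D3(BJ)/def2-SVP in the gas phase that comes to -2.2 kcal/mol.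

How large is each gap in the barrier, taken one level at a time? For the first single point, set against B3LYP-D3(BJ)/def2-SVP, B3LYP/6-31G(d)//B3LYP-D3(BJ)/def2-SVP moves the barrier, counted from the reactant at its lowest located minimum, by 0.2 kcal/mol, which counts as about the same, both in electronic energy in the gas phase. Turning to the second, set against B3LYP-D3(BJ)/def2-SVP, M06-2X/6-31G(d)//B3LYP-D3(BJ)/def2-SVP raises the barrier, counted from the reactant at its lowest located minimum, by 10.3 kcal/mol, both in electronic energy in the gas phase. And for the third, set against B3LYP-D3(BJ)/def2-SVP, M06-2X/def2-TZVP//B3LYP-D3(BJ)/def2-SVP raises the barrier, counted from the reactant at its lowest located minimum, by 8.7 kcal/mol, both in electronic energy in the gas phase.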